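`[Pd+:2](<-[OH:6][B-:4](O)(O)[c:5]1cccs1)(<-[P:1](C(C)(C)C)(C(C)(C)C)C(C)(C)C)[c:3]1c(CC)nn(C)c1CO/N=C/c1c(C)nn(c1Oc1ccc(F)cc1)C>>[Pd:2](<-[OH:6][B:4](O)O)([c:5]1sccc1)([c:3]1c(CC)nn(c1CO/N=C/c1c(Oc2ccc(cc2)F)n(nc1C)C)C)<-[P:1](C(C)(C)C)(C(C)(C)C)C(C)(C)C` From the fluorophenyl end, the drawing runs through an ether oxygen to a pyrazole ring with one methyl on carbon and another on nitrogen, then along an oxime ether and a methylene group to another pyrazole ring, which carries an ethyl group and an N-methyl group and meets the metal at C3. Pd2 also holds P1 and O6, and it bears a positive charge. P1 belongs to tri-tert-butylphosphine. O6 is a hydroxyl oxygen on B4, an anionic boron that also carries hydroxyl groups and the thienyl carbon C5. At the start C5 is bound to B4 and already reaches the fourth site on Pd2. What happens here is an aryl transfer from boron to palladium (a transmetalation). C5 leaves B4 for Pd2. The neural network potential OrbMol v2 supplied both geometries and energies.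

The forecaster, given the drawing alone, saw a pre-organised ring of Pd2, O6, B4 and C5 around a cationic metal, with the phosphine opposite the thienyl carbon and the pyrazolyl carbon opposite the oxygen, and concluded that little reorganisation was needed. It judged the electron-rich thienyl carbon on anionic boron strongly nucleophilic and its shift to the metal easy. The main cost, in its view, lay in tilting the ring and stretching the carbon-boron bond while boron began to flatten. The strain from the ortho-substituted pyrazolyl and the tert-butyl groups was already present at the start, and the barrier was taken to be modest. The saddle point was pictured as early to central, with the new bond to the metal still stretched. The end was judged clearly downhill, with a true palladium-carbon bond formed and the charge separation between cationic metal and anionic boronate gone, while the neutral boric acid, weakly held through O6 opposite the strongly donating C3, gave back part of the gain.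

The potential was fitted to ωB97M-V with def2-TZVPD. At the transition state the four atoms on Pd2 pair off, C5 across from P1 and O6 across from C3. Pd2-C5 moves from 2.47 Å in the form it leaves to 2.17 Å in the transition state and to 2.03 Å in the form it reaches. The guess of 2.22 Å for the forming bond at the transition state was 0.05 Å too long. C5-B4 is 1.64 Å in the form it leaves and 1.91 Å at the transition state. For the breaking bond at the transition state the guess stood at 1.85 Å, 0.06 Å too short. Pd2-C3 keeps the value 1.98 Å from start to end. At the saddle point Pd2-P1 is 2.39 Å; it is 2.34 Å in the form it leaves and 2.47 Å in the form it reaches. The angle P1-Pd2-C5 is 173° in the transition structure and 172° in the form it reaches. The sum of the three oxygen-boron-oxygen angles at B4 goes from 331° in the form it leaves to 340° at the saddle and to 360° in the form it reaches.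

The zero is the first minimum, with gas-phase electronic energy, unless noted. The path crosses an 8.6 kcal/mol barrier in electronic energy. The path began from a single initial conformer. The guess for the barrier in electronic energy, 9.0 kcal/mol, lay 0.4 kcal/mol too high. The same path has a barrier of 8.1 kcal/mol in free energy at 298 K, Grimme's treatment of low modes. The end lies 5.4 kcal/mol below the start in electronic energy. On the end minus the start in electronic energy the forecaster gave -15.0 kcal/mol, which is 9.6 kcal/mol too low. In free energy at 298 K, end minus start is -6.7 kcal/mol. This step carries a return barrier of 14.0 kcal/mol in electronic energy. Just this step of the cycle was computed.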